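`Clc1ccc([N:6]=[N+:9]=[N-:4])cc1.C[C:5]#[C:8]C=O`

I start with the bonds: N6-C8 and N4-C5 have to be made in `Clc1ccc([N:6]=[N+:9]=[N-:4])cc1.C[C:5]#[C:8]C=O>>C[c:5]1[n:4][n:9][n:6](-c2ccc(Cl)cc2)[c:8]1C=O`, and the drawing has none that has to break. The step drawn here, read from left to right, is a 1,3-dipolar cycloaddition of an azide to an alkyne. Now I read the partners. N6 is the azide nitrogen that carries the chlorophenyl ring, N4 is the terminal nitrogen of that azide, and N9 stands between them. C8 is the alkyne carbon that carries the formyl group, and C5 is the alkyne carbon that carries the methyl group. So N6 goes to the formyl end and N4 goes to the methyl end. The five ring atoms of the drawn product are C5, N4, N9, N6 and C8, with the chlorophenyl ring on N6, the formyl group on C8 and the methyl group on C5.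

That settles the structures. The saddle point and the minima on both sides were optimised at B3LYP-D3(BJ)/def2-SVP in gas phase. Every other level I meet here is a single point on those geometries. Two questions are open. How far does the barrier differ from level to level? And what does the reaction energy come to at each level? Unless something else is named, an energy here is an electronic energy at B3LYP-D3(BJ)/def2-SVP in the gas phase and a barrier is counted from the separated molecules. I take the geometry's own level as my base and change one name at a time.

What changes at B3LYP/6-31G(d)? In the calculation, from B3LYP-D3(BJ)/def2-SVP to B3LYP/6-31G(d)//B3LYP-D3(BJ)/def2-SVP the barrier, counted from the separated molecules, rises by 5.5 kcal/mol; both barriers are in electronic energy in the gas phase. And at B3LYP-D3(BJ)/6-31G(d)? Here, from B3LYP-D3(BJ)/def2-SVP to B3LYP-D3(BJ)/6-31G(d)//B3LYP-D3(BJ)/def2-SVP the barrier, counted from the separated molecules, falls by 1.1 kcal/mol; both barriers are in electronic energy in the gas phase. I move on to another basis set. Computed at this step, from B3LYP-D3(BJ)/def2-SVP to B3LYP-D3(BJ)/def2-TZVP//B3LYP-D3(BJ)/def2-SVP the barrier, counted from the separated molecules, rises by 4.4 kcal/mol; both barriers are in electronic energy in the gas phase. I hold that basis set and change the name in front of it. Here, from B3LYP-D3(BJ)/def2-SVP to PBE0-D3(BJ)/def2-TZVP//B3LYP-D3(BJ)/def2-SVP the barrier, counted from the separated molecules, rises by 3.9 kcal/mol; both barriers are in electronic energy in the gas phase. One more such swap brings me to the last name. Once more in the calculation, from B3LYP-D3(BJ)/def2-SVP to ωB97X-D/def2-TZVP//B3LYP-D3(BJ)/def2-SVP the barrier, counted from the separated molecules, rises by 9.4 kcal/mol; both barriers are in electronic energy in the gas phase.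

Those are the shifts. Now I want the barriers themselves, in the same order, with the geometry's own level at the head. In the calculation, keeping the structures of the saddle point and of the minima on both sides as B3LYP-D3(BJ)/def2-SVP gave them, the barrier in electronic energy above the separated molecules in the gas phase is 12.0 kcal/mol at B3LYP-D3(BJ)/def2-SVP, 17.5 kcal/mol at B3LYP/6-31G(d), 10.9 kcal/mol at B3LYP-D3(BJ)/6-31G(d), 16.4 kcal/mol at B3LYP-D3(BJ)/def2-TZVP, 15.9 kcal/mol at PBE0-D3(BJ)/def2-TZVP and 21.4 kcal/mol at ωB97X-D/def2-TZVP.

That leaves the two ends of the step, and I keep the same order of levels. The calculation arrives at a reaction energy that comes to -71.3 kcal/mol between the separate, relaxed molecules of the two sides, in electronic energy at B3LYP-D3(BJ)/def2-SVP in the gas phase. Next comes a reaction energy that comes to -65.4 kcal/mol between the separate, relaxed molecules of the two sides, in electronic energy at B3LYP/6-31G(d)//B3LYP-D3(BJ)/def2-SVP in the gas phase. Then I have a reaction energy that comes to -73.0 kcal/mol between the separate, relaxed molecules of the two sides, in electronic energy at B3LYP-D3(BJ)/6-31G(d)//B3LYP-D3(BJ)/def2-SVP in the gas phase. After that stands a reaction energy that comes to -63.6 kcal/mol between the separate, relaxed molecules of the two sides, in electronic energy at B3LYP-D3(BJ)/def2-TZVP//B3LYP-D3(BJ)/def2-SVP in the gas phase. The next entry is a reaction energy that comes to -74.0 kcal/mol between the separate, relaxed molecules of the two sides, in electronic energy at PBE0-D3(BJ)/def2-TZVP//B3LYP-D3(BJ)/def2-SVP in the gas phase. I finish with a reaction energy that comes to -70.2 kcal/mol between the separate, relaxed molecules of the two sides, in electronic energy at ωB97X-D/def2-TZVP//B3LYP-D3(BJ)/def2-SVP in the gas phase.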